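A: How high is the barrier for this step?

B: We will get there, but let us begin with the drawing. `[Ni:4]([CH2:3][CH2:1]c1ccc(cc1)C1[C@H]2CCCC[C@H]2ON=1)([Br:5])<-[P:6](C)(C)c1ccccc1>>[NiH:4]<-1([Br:5])(<-[CH2:3]=[CH:1]1c1ccc(cc1)C1=NO[C@@H]2CCCC[C@@H]21)<-[P:6](C)(c1ccccc1)C`. Geometries and energies are those of OrbMol v2, a neural network potential.

A: What sits on the metal?

B: At the start Ni4 carries dimethylphenylphosphine and bromide. Ni4 also bonds to C3, a methylene carbon, and C3 bonds to C1, which carries H1 and a benzene ring. Para to C1, that ring bears a five-membered ring built from three carbons, a nitrogen and an oxygen, with the nitrogen bonded to the oxygen. A six-membered carbon ring is fused to it, and both fusion carbons are stereocentres. This whole organic part stays intact through the step.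

A: What kind of step is this?

B: What happens here is the loss of a beta hydrogen from a nickel alkyl to the metal.

A: Which bonds take part?

B: In the drawing Ni4-H1 forms while C1-H1 breaks; C1 joins Ni4 as part of the bound alkene.

A: Does the start hold any contact beyond the bonds in the drawing?

B: At the start H1 and C1 are held by Ni4 in an agostic contact that is not drawn.

A: Which groups stand across the metal from each other?

B: At the start C3 stands across Ni4 from P6, at the end the former H1 from Br5; rearranged forms were left out.

A: Which spin state was taken?

B: The complex was taken as a singlet throughout.

A: What does the first minimum look like around C1?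

B: C1-H1 is 1.24 Å in the first minimum. Ni4-C1 is 2.08 Å in the first minimum.

A: How does the metal take up the hydrogen?

B: Ni4-H1 is 1.61 Å in the first minimum, 1.44 Å in the transition structure and 1.44 Å in the second minimum.

A: What do the carbons and the other ligands do along the way?

B: Ni4-C3 is 1.89 Å in the first minimum and 2.00 Å in the transition state. In the first minimum C3-C1 is 1.47 Å, at the saddle point 1.40 Å, in the second minimum 1.36 Å. Ni4-P6 moves from 2.23 Å through 2.18 Å at the saddle point to 2.13 Å. Ni4-Br5 goes from 2.30 Å through 2.35 Å at the saddle to 2.38 Å.

A: Is there a value for the breaking bond along the path?

B: No length is given for C1-H1 at the saddle point, where the method is less sure.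

A: And the energies?

B: OrbMol v2 aims to copy ωB97M-V/def2-TZVPD; a small network taught at that level on similar steps corrected the electronic energies.

A: On which scale do we read them?

B: Barriers are counted from the first minimum, in gas-phase electronic energy. The path crosses a saddle point 1.6 kcal/mol above the start. The barrier belongs to a single starting conformer.

A: How do the two ends compare?

B: End minus start is -0.6 kcal/mol, too little to call one the lower.

A: How far can we trust that barrier?

B: In one direction, forward or back, the barrier lies near the method's error. Zero-point energy is missing from the electronic energies, while a hydrogen moves in this step.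

A: What about the steps around this one?

B: The other steps of the cycle were not calculated.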